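At the reactant end of the path stand the two molecules of the reaction `COC[Se:8]C.Clc1ccc([C:3](=[O:6])[O:1][OH:7])cc1>>COC[Se@@:8](C)=[O:7].Clc1ccc([C:3]([OH:6])=[O:1])cc1`. The step drawn here, read from left to right, is an oxidation of a selenide to the selenoxide by a peracid. In the selenide `COC[Se:8]C`, Se8 carries a methyl group and a methoxymethyl group. In the peracid `[O:6]=[C:3]([O:1][OH:7])c1ccc(Cl)cc1`, C3 is attached to a benzene ring that has a chlorine atom para to it; C3 also holds O6 by a double bond and O1 by a single bond, and O1 is joined to O7, which bears H7. On the drawn product side, Se8 keeps its two carbon groups and gains O7, while the former H7 is bonded to O6. The ring and its chlorine atom appear unchanged there. Two bonds form, Se8-O7 and H7-O6, and two break, O7-H7 and O7-O1. In the drawing, O1-C3 rises to a double bond and C3-O6 drops to a single bond. O7 stands in three of the four bonds that form or break.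

Following these atoms along the path calls for a common footing. The level here is B3LYP-D3(BJ)/def2-SVP in the gas phase and the kind of energy electronic energy, save where another is named; a barrier is measured from the complex of the two partners. Bond orders are Wiberg bond orders in the IAO basis and charges are IAO charges.

The atom to watch is O7, placed between Se8 and O1 and bearing H7. In the calculation, at 25% of the stretch of the path in which the bonds change the electronic energy at B3LYP-D3(BJ)/def2-SVP in the gas phase is 12.2 kcal/mol above the complex of the two partners, with Se8-O7 at 2.45 Å (bond order 0.28), H7-O6 at 1.77 Å (0.10), O7-H7 at 0.99 Å (0.75), O7-O1 at 1.65 Å (0.69).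

Where does the transition state lie? 31% of the stretch of the path in which the bonds change lies before the transition state. At the transition state the four forming and breaking bonds stand, on average, at 21% of their change in bond order; under 40% counts as early and over 60% as late, so it is early; the per cent of the stretch measures something else, the place on the way.

How does O7-H7 stand at that point beside the other two bonds at O7? O7-O1 is further along than O7-H7 at the transition state, and Se8-O7 is further along than O7-H7 at the transition state.

How high is the transition state? The calculation gives a barrier in electronic energy above the complex of the two partners at B3LYP-D3(BJ)/def2-SVP in the gas phase that comes to 12.5 kcal/mol, alongside a barrier in electronic energy above the complex of the two partners at ωB97M-V/def2-TZVP//B3LYP-D3(BJ)/def2-SVP in the gas phase that comes to 18.7 kcal/mol.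

Do the bonds change together or one after the other? Along the path O7-O1 changes before O7-H7, and along the path Se8-O7 changes before H7-O6. For the two bonds at H7, along the path H7-O6 and O7-H7 change together. The path has a single stage.

Where do O7-O1 and Se8-O7 reach the midpoint of their change? O7-O1 is half changed at 40% of the stretch of the path in which the bonds change, and Se8-O7 is half changed at 48% of that stretch.

The bonds to read again are Se8-O7 and O7-O1, with H7 still in view. For these atoms, at 50% of the stretch of the path in which the bonds change the electronic energy at B3LYP-D3(BJ)/def2-SVP in the gas phase is 10.4 kcal/mol above the complex of the two partners, with Se8-O7 at 2.17 Å (bond order 0.58), H7-O6 at 1.73 Å (0.13), O7-H7 at 1.01 Å (0.73), O7-O1 at 1.94 Å (0.38).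

At 50% of that stretch the path is not yet at its end: the energy there lies 50.5 kcal/mol above the minimum at the product end of the path. In the calculation the step has a -40.1 kcal/mol reaction energy in electronic energy between the minima at the two ends of the path at B3LYP-D3(BJ)/def2-SVP in the gas phase.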